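The step is drawn as `[CH:4]#[CH:7].C[N:9]([CH:5]=O)[CH2:3]O>>O=[CH:5][CH:7]=[CH2:4].C/[N:9]=[CH:3]\O`. On the left, N9 carries a methyl group, the formyl group whose carbon is C5, and the carbon C3. C3 in turn carries a hydroxyl group and the hydrogen H3. The partner molecule consists of the two carbons C4 and C7, joined by a triple bond, each with its hydrogen.

Which bonds have to change to get from left to right? The formyl group leaves N9 and ends up on C7, and H3 leaves C3 and ends up on C4. Two bonds form, C4-H3 and C5-C7, and two break, C3-H3 and N9-C5. C3-N9 rises to a double bond, and the triple bond C7-C4 drops to a double bond. The methyl group stays on N9 and the hydroxyl group stays on C3.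

What shape does this take at the saddle point? There the reacting atoms form a ring of six atoms: C3, H3, C4, C7, C5 and N9. The saddle point and the minima on both sides were optimised at B3LYP-D3(BJ)/def2-SVP, and each further level is a single point on those geometries.

How high does the saddle point lie, and how far does that number differ from level to level? The level is B3LYP-D3(BJ)/def2-SVP in the gas phase and the energies are given in electronic energy, unless something else is named; a barrier is counted from the separated molecules. On this footing the calculation gives a barrier of 43.1 kcal/mol in electronic energy above the separated molecules at B3LYP-D3(BJ)/def2-SVP in the gas phase. The first single point brings a barrier of 48.7 kcal/mol in electronic energy above the separated molecules at B3LYP/def2-SVP//B3LYP-D3(BJ)/def2-SVP in the gas phase. The second brings a barrier of 54.3 kcal/mol in electronic energy above the separated molecules at M06-2X/def2-TZVP//B3LYP-D3(BJ)/def2-SVP in the gas phase.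

What separates the two sides of the step? The optimised molecules come to a reaction energy of -15.8 kcal/mol in electronic energy between the separate, relaxed molecules of the two sides at B3LYP-D3(BJ)/def2-SVP in the gas phase. On the same structures the first single point brings a reaction energy of -16.9 kcal/mol in electronic energy between the separate, relaxed molecules of the two sides at B3LYP/def2-SVP//B3LYP-D3(BJ)/def2-SVP in the gas phase. The second brings a reaction energy of -10.8 kcal/mol in electronic energy between the separate, relaxed molecules of the two sides at M06-2X/def2-TZVP//B3LYP-D3(BJ)/def2-SVP in the gas phase.

What remains is the size of each shift in the barrier, taken in the same order of levels. At B3LYP-D3(BJ)/def2-SVP, in electronic energy, the D3(BJ) dispersion term lowers the barrier, counted from the separated molecules, by 5.6 kcal/mol. For the second single point, in electronic energy in the gas phase, the change from B3LYP-D3(BJ)/def2-SVP to M06-2X/def2-TZVP//B3LYP-D3(BJ)/def2-SVP raises the barrier, counted from the separated molecules, by 11.2 kcal/mol.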